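`C[C:5](=O)[O:6]/[CH:8]=[CH:3]\[CH:9]=[N:1]\c1ccccc1`

N1-C5 to make, O6-C5 to break, and the whole reaction as drawn: `C[C:5](=O)[O:6]/[CH:8]=[CH:3]\[CH:9]=[N:1]\c1ccccc1>>C[C:5](=O)[N:1](c1ccccc1)/[CH:9]=[CH:3]\[CH:8]=[O:6]`. As drawn, from left to right, this step is a 1,5-shift of an acyl group from oxygen to nitrogen.

Start with the reactant, `C[C:5](=O)[O:6]/[CH:8]=[CH:3]\[CH:9]=[N:1]\c1ccccc1`, one neutral molecule with no formal charges. Its backbone is a chain of five atoms: O6, C8, C3, C9, N1. At one end, O6 is the ester oxygen of an acetate: it is bonded to C5, and C5 carries a methyl group and a carbonyl oxygen. The other bond of O6 goes to C8. C8 is double-bonded to C3, with O6 and C9 cis across that double bond. C3 is singly bonded to C9, and C9 is double-bonded to N1, an imine. N1 carries the phenyl group, trans to C3 across the imine double bond, and has no hydrogen. C8, C3 and C9 each bear one hydrogen. The phenyl ring is the one ring in the molecule, and none of its bonds changes.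

Now the changes. N1-C5 forms and O6-C5 breaks. The other four bonds on the list lie along the chain and change order: C8-O6 rises to a double bond, C3-C8 drops to a single bond, C9-C3 rises to a double bond, and N1-C9 drops to a single bond. The methyl group and the carbonyl oxygen stay on C5, and every hydrogen stays where it is.

The product, `C[C:5](=O)[N:1](/[CH:9]=[CH:3]\[CH:8]=[O:6])c1ccccc1`, is new at both ends of the chain. N1 is now an amide nitrogen with three single bonds, to C5, C9 and the phenyl ring. O6 is now an aldehyde oxygen, double-bonded to C8 and bonded to nothing else. The chain's carbon-carbon double bond now lies between C9 and C3, with N1 and C8 cis across it.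

B3LYP-D3(BJ)/def2-SVP for energies, geometries and harmonic frequencies alike, an ideal gas at 298.15 K and 1 atm; in this class one molecule passes through the saddle point, and barriers count from the reactant at its lowest located minimum. From electronic to Gibbs free energy a barrier adds three changes: zero-point energy, thermal enthalpy, and entropy times minus the temperature. The barrier goes from 12.9 kcal/mol in electronic energy to 15.1 kcal/mol in free energy: by +2.2 kcal/mol. The entropy term alone comes to +3.2 kcal/mol: a single molecule keeps its translation and nearly all its rotation on the way to the saddle point. In the 96 reactions counted for this class the median correction is +2.0 kcal/mol, four in five from +1.2 kcal/mol to +2.5 kcal/mol; here it lies inside that range. A margin of 0.8 kcal/mol around the electronic barrier plus 2.0 kcal/mol took in at least four in five of these reactions: keep it for a further reaction. For this reaction the sum is 14.9 kcal/mol, the computed barrier 15.1 kcal/mol: a gap of 0.2 kcal/mol, inside the margin.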